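I start with the drawing: `COC(=O)[CH:8]=[N+:9]=[N-:6].CCCC[C:4]#[CH:5]>>CCCC[C:4]1=[CH:5][N:6]=[N:9][C@@H:8]1C(=O)OC`. C8 carries the ester group and one hydrogen. N9 sits next to it, and N6 is the terminal nitrogen. On the alkyne, C4 carries the butyl chain and C5 carries only hydrogen. I pair the ends as drawn: C8 goes to C4, and N6 goes to C5.

The step drawn here, read from left to right, is a 1,3-dipolar cycloaddition of a diazo compound to an alkyne.

Two bonds form, C8-C4 and N6-C5. C8-N9 drops to a single bond, and C4-C5 drops to a double bond. That closes a ring of five atoms: C4, C5, N6, N9 and C8. C8 ends up as a ring carbon bearing hydrogen and the ester group. I commit to that picture.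

Now the height of the climb. The forecaster reasoned that the ester group would withdraw electron density from C8 and lower the dipole's highest occupied orbital. It reasoned that an alkyne with only an alkyl group would be an unactivated partner. The forecaster expected a barrier typical of a diazo compound meeting a simple alkyne.

Then the energy of the whole step. The forecaster reasoned that a high-energy diazo group and two new sigma bonds would make the step strongly exothermic. It judged that the product ring would temper that gain.

I want numbers now. The setting, unless another is named: electronic energy, ωB97M-V/def2-TZVP//B3LYP-D3(BJ)/def2-SVP, the gas phase, with a barrier measured from the separated molecules. The saddle point stands at a barrier that comes to 19.9 kcal/mol in electronic energy above the separated molecules at ωB97M-V/def2-TZVP//B3LYP-D3(BJ)/def2-SVP in the gas phase. On that height, the blind forecast of 22.0 kcal/mol for the barrier in electronic energy above the separated molecules at ωB97M-V/def2-TZVP//B3LYP-D3(BJ)/def2-SVP in the gas phase came out 2.1 kcal/mol too high.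

Next I keep the geometries and swap the level. The barrier in electronic energy above the separated molecules in the gas phase, always with the saddle point and the minima on both sides as optimised at B3LYP-D3(BJ)/def2-SVP, comes to 14.6 kcal/mol at B3LYP-D3(BJ)/def2-SVP, 22.2 kcal/mol at M06-2X/def2-TZVP, 14.2 kcal/mol at PBE0-D3(BJ)/def2-SVP and 19.9 kcal/mol at ωB97M-V/def2-TZVP. I set two of these against the geometry's own level. Set against B3LYP-D3(BJ)/def2-SVP, M06-2X/def2-TZVP//B3LYP-D3(BJ)/def2-SVP raises the barrier, counted from the separated molecules, by 7.6 kcal/mol; both barriers are in electronic energy in the gas phase. Set against B3LYP-D3(BJ)/def2-SVP, PBE0-D3(BJ)/def2-SVP//B3LYP-D3(BJ)/def2-SVP moves the barrier, counted from the separated molecules, by 0.4 kcal/mol: the two values count as about the same; both barriers are in electronic energy in the gas phase.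

Now I follow the step to its end. The path ends with a reaction energy of -41.9 kcal/mol in electronic energy between the minima at the two ends of the path at ωB97M-V/def2-TZVP//B3LYP-D3(BJ)/def2-SVP in the gas phase. The same path carries a reaction energy of -38.0 kcal/mol in electronic energy between the minima at the two ends of the path at B3LYP-D3(BJ)/def2-SVP in the gas phase. The two sides give a reaction energy of -48.3 kcal/mol in electronic energy between the separate, relaxed molecules of the two sides at ωB97M-V/def2-TZVP//B3LYP-D3(BJ)/def2-SVP in the gas phase. For the whole step, the blind forecast of -42.0 kcal/mol for the reaction energy in electronic energy between the separate, relaxed molecules of the two sides at ωB97M-V/def2-TZVP//B3LYP-D3(BJ)/def2-SVP in the gas phase came out 6.3 kcal/mol too high.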